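`C/[N:3]=[C:4](O)/[C:5](C)=[C:7](/C)N`

Both reactants are open chains built on the same four atoms: N3, C4, C5 and C7. N3 carries a methyl group and is double-bonded to C4. C5 carries a methyl group and is double-bonded to C7, and C7 also carries a methyl group and an amino group. The hydroxy member is `C/[N:3]=[C:4](O)/[C:5](C)=[C:7](/C)N` and the methyl member is `C/[N:3]=[C:4](C)/[C:5](C)=[C:7](/C)N`. Only the group on C4 differs.

What must happen can be read from the drawings. C7-N3 forms and closes a ring of four atoms. C5-C7 drops to a single bond, C4-C5 rises to a double bond and C4-N3 drops to a single bond. C4 takes on no new neighbour, but two of its bonds change their drawn order, and the varied group stands directly on that atom.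

What should a hydroxy group in that position do to the barrier? The forecaster reasoned that its oxygen lone pair would conjugate with the C4-N3 double bond and stabilize the reactant. It reasoned that this conjugation would be partly lost at the transition state before the new ring could compensate. The forecaster thought that a methyl group would have no lone pair to lose along the path. The forecaster expected the hydroxy member to face the higher barrier. It guessed a size for the gap between the two barriers.

Unless something else is named, an energy here is an electronic energy at ωB97M-V/def2-TZVP on geometries from B3LYP-D3(BJ)/def2-SVP in the gas phase, and a barrier is counted from the minimum at the reactant end of the path. As to the ranking of the two barriers, the blind forecast that the methyl member would have the lower barrier holds: the barrier in electronic energy above the minimum at the reactant end of the path at ωB97M-V/def2-TZVP//B3LYP-D3(BJ)/def2-SVP in the gas phase for the methyl member, 43.0 kcal/mol, is lower than that for the hydroxy member, 46.3 kcal/mol. The blind forecast of 2.0 kcal/mol for the gap by which the methyl member would lie below the other, both barriers taken in electronic energy above the minimum at the reactant end of the path at ωB97M-V/def2-TZVP//B3LYP-D3(BJ)/def2-SVP in the gas phase, came out 1.3 kcal/mol too small, which counts as a hit. In the calculation, the barrier in electronic energy above the minimum at the reactant end of the path at ωB97M-V/def2-TZVP//B3LYP-D3(BJ)/def2-SVP in the gas phase of the hydroxy member lies 3.3 kcal/mol above that of the methyl member.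

Now the transition states, one member beside the other. In each, the reacting atoms N3, C4, C5 and C7 form a ring of four atoms. The bond to ask about is C7-N3, whose nitrogen end stands next to C4. By bond order is meant the Wiberg bond order in the IAO basis, at B3LYP-D3(BJ)/def2-SVP. For this new bond, the share of its change in bond order that C7-N3 has made at the transition state of the methyl member, 32%, and that at the transition state of the hydroxy member, 34%, are about the same. Placed on the path, the transition state is early in both members.

Where does each step end? Both products hold a ring of four atoms, N3, C4, C5 and C7, with a double bond between C4 and C5. The hydroxy product is `CC1=C(O)N(C)C1(C)N` and the methyl product is `CC1=C(C)C(C)(N)N1C`. The reaction energy in electronic energy between the minima at the two ends of the path at ωB97M-V/def2-TZVP//B3LYP-D3(BJ)/def2-SVP in the gas phase for the methyl member, 15.5 kcal/mol, is lower than that for the hydroxy member, 25.2 kcal/mol.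

The geometries carry barriers of their own as well: the hydroxy member shows a barrier of 46.8 kcal/mol in electronic energy above the minimum at the reactant end of the path at B3LYP-D3(BJ)/def2-SVP in the gas phase for the hydroxy member, and the methyl member shows a barrier of 43.5 kcal/mol in electronic energy above the minimum at the reactant end of the path at B3LYP-D3(BJ)/def2-SVP in the gas phase for the methyl member.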